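The groups on the reacting atoms can be read straight off the drawing of the step: `C[C@]1(C2CC2)C[C@H:6]2[N:3]=[N:9][C@:8]1(C)[N:4]=[N:5]2>>C[C@]1(C2CC2)C[CH:6]=[N:3][N:9]=[C:8]1C.[N:5]#[N:4]`. The step drawn here, read from left to right, is a retro-Diels-Alder loss of dinitrogen from the bicyclic adduct of an azine and an alkene. The left side is one molecule, a bicycle with C6 and C8 as its bridgeheads. C8 carries a methyl group and is bonded to a ring carbon that bears a further methyl group and a cyclopropyl group. C6 carries one hydrogen and is bonded to a methylene group, and that methylene group links it to the same substituted ring carbon. The other two bridges are nitrogen pairs: C6 is bonded to N3 and N5, and C8 is bonded to N9 and N4. The right side has two molecules. One is dinitrogen, made of N4 and N5. The other is a six-membered ring of C8, N9, N3, C6, the methylene carbon and the substituted carbon. C8-N4 breaks, and N5-C6 breaks. No two atoms are joined on the right that were apart on the left. C8-N9 rises to a double bond, and C6-N3 rises to a double bond. N3-N9 drops to a single bond, and N4-N5 becomes the triple bond of dinitrogen. The geometries come from B3LYP-D3(BJ)/def2-SVP and stay the same at both levels; electronic energies in the gas phase are used throughout; a reaction energy is the difference between the separate, relaxed molecules of the two sides. This step's reaction energy reads -32.8 kcal/mol at B3LYP-D3(BJ)/def2-SVP and -35.8 kcal/mol at ωB97M-V/def2-TZVP; the shift is -3.0 kcal/mol. Within the class, over 538 counted steps, the median shift is -3.1 kcal/mol, with eight of ten between -3.6 kcal/mol and -2.4 kcal/mol; among those counted, this step lies inside that span. On a further step of the class, the estimate of the reaction energy at ωB97M-V/def2-TZVP is the value at B3LYP-D3(BJ)/def2-SVP less 3.1 kcal/mol, give or take 0.7 kcal/mol (how far the span above reaches from its median); the margin is on the shift between the two levels alone, not on how accurate either level is. Applied to this step, the rule turns -32.8 kcal/mol into -35.9 kcal/mol (less 3.1 kcal/mol), where ωB97M-V/def2-TZVP gives -35.8 kcal/mol, a gap of 0.1 kcal/mol, inside the margin.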